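In `c1ccc([N+:1](=[CH2:2])[O-:4])cc1.C[C:9](C)=[CH2:6]>>C[C:9]1(C)[O:4][N:1](c2ccccc2)[CH2:2][CH2:6]1`, N1 carries the formal positive charge and three groups: the phenyl ring, O4 with the formal negative charge, and the methylene carbon C2, joined to N1 by a double bond. In the other molecule, a double bond joins C6, a methylene end, to C9, which carries two methyl groups. On the left, the reacting ends are C2 and O4, with N1 between them; on the right, C6 and C9 are neighbours. The product as drawn links C2 to the methylene end C6 and O4 to the dimethyl-substituted carbon C9. So C2-C6 forms and O4-C9 forms, while C2-N1 drops to a single bond and C6-C9 drops to a single bond. The phenyl ring stays on N1, the two methyl groups stay on C9, and the product, with its ring of O4, N1, C2, C6 and C9, carries no formal charge.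

As drawn, from left to right, this step is a 1,3-dipolar cycloaddition of a nitrone to an alkene.

The drawings leave two matters open. How high does the saddle point stand above the two separated molecules, and how far does that number differ from one level of theory to another? And what reaction energy does each level assign to the step?

The saddle point and the minima on both sides were optimised at B3LYP-D3(BJ)/def2-SVP; every other level named below is a single point on those geometries. Unless the sentence names something else, read every energy as electronic energy at B3LYP-D3(BJ)/def2-SVP in the gas phase and every barrier as measured from the separated molecules.

Consider first the level that changes the basis set alone. Set against B3LYP-D3(BJ)/def2-SVP, B3LYP-D3(BJ)/6-31G(d)//B3LYP-D3(BJ)/def2-SVP moves the barrier, counted from the separated molecules, by 0.0 kcal/mol: the two values count as about the same; both barriers are in electronic energy in the gas phase. What happens when the functional changes and the basis set of the optimisation stays in place? Set against B3LYP-D3(BJ)/def2-SVP, PBE0-D3(BJ)/def2-SVP//B3LYP-D3(BJ)/def2-SVP moves the barrier, counted from the separated molecules, by 0.9 kcal/mol: the two values count as about the same; both barriers are in electronic energy in the gas phase. The remaining level brings a further functional on that same basis set. Set against B3LYP-D3(BJ)/def2-SVP, ωB97X-D/def2-SVP//B3LYP-D3(BJ)/def2-SVP raises the barrier, counted from the separated molecules, by 3.0 kcal/mol; both barriers are in electronic energy in the gas phase.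

With the shifts stated, the barriers themselves can stand side by side, in the same order of levels. On the geometries optimised at B3LYP-D3(BJ)/def2-SVP, the saddle point's and those of the minima on both sides, the barrier in electronic energy above the separated molecules in the gas phase comes to 3.3 kcal/mol at B3LYP-D3(BJ)/def2-SVP, 3.3 kcal/mol at B3LYP-D3(BJ)/6-31G(d), 2.4 kcal/mol at PBE0-D3(BJ)/def2-SVP and 6.3 kcal/mol at ωB97X-D/def2-SVP.

Now the reaction energies, beginning at the level of the optimisation. For the ring product formed from the two starting molecules, the calculation gives a reaction energy of -38.5 kcal/mol at B3LYP-D3(BJ)/def2-SVP in the gas phase, in electronic energy, between the separate, relaxed molecules of the two sides. Beside it stands a reaction energy of -38.7 kcal/mol at B3LYP-D3(BJ)/6-31G(d)//B3LYP-D3(BJ)/def2-SVP in the gas phase, in electronic energy, between the separate, relaxed molecules of the two sides. Next comes a reaction energy of -46.4 kcal/mol at PBE0-D3(BJ)/def2-SVP//B3LYP-D3(BJ)/def2-SVP in the gas phase, in electronic energy, between the separate, relaxed molecules of the two sides. The series ends with a reaction energy of -45.7 kcal/mol at ωB97X-D/def2-SVP//B3LYP-D3(BJ)/def2-SVP in the gas phase, in electronic energy, between the separate, relaxed molecules of the two sides. Outside that comparison, ωB97M-V/def2-TZVP, which benchmarks usually find more accurate, gives this step a barrier of 9.3 kcal/mol and a reaction energy of -41.0 kcal/mol on the same geometries.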